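`[RhH2+:1]<-1<-2(<-[CH2:4]=[CH:5]1c1nc3ccccc3c(n1)[C@@](O)(c1ccc(OC)cc1)C)(<-[OH]C)<-[P:6](C)(CCC[P:3]2(C)C)C`

A: Start with what survives the step: the quinazoline ring on C5, the tertiary alcohol carbon on that ring with its methyl and methoxyphenyl groups, and the second hydride on Rh1. Here is the whole change: `[RhH2+:1]<-1<-2(<-[CH2:4]=[CH:5]1c1nc3ccccc3c(n1)[C@@](O)(c1ccc(OC)cc1)C)(<-[OH]C)<-[P:6](C)(CCC[P:3]2(C)C)C>>[RhH+:1]<-1(<-[OH]C)(<-[P:6](C)(C)CCC[P:3]1(C)C)[C@@H:5](c1nc2c(cccc2)c([C@](C)(c2ccc(OC)cc2)O)n1)[CH3:4]`

B: An arrow marks a ligand atom that lends electrons to the metal, and neighbouring carbons with arrows are held side-on as one unit.

A: What else sits on the metal?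

B: The ligands on Rh1 at the start include bis(dimethylphosphino)propane and methanol. Rh1 also carries H1 and the alkene C4-C5, with the ring on C5.

A: What happens to them?

B: What happens here is a hydride shift from a cationic rhodium dihydride to the end carbon of a bound alkene.

A: Which bonds change?

B: C4-H1 forms while Rh1-H1 and Rh1-C4 turn into an agostic contact. At the start the alkene is already lined up with the bond from Rh1 to H1.

A: Where do the numbers come from?

B: The neural network potential OrbMol v2 yielded energies and geometries.

A: And the forecast made ahead of them?

B: The forecaster worked blind, with the kind of step, the drawing and a short note on the start, and no number. It took Rh1 for an electron-poor cationic dihydride, held by a strongly donating, flexible chelate and a weakly attached methanol, and it reasoned that H1, already aligned with the alkene, would shift easily, helped by its small size and non-directional orbital. It sent H1 to C4 and left C5 on the metal with the ring, whose electron-poor character it thought would stabilise the growing bond to C5 and lower the saddle point further. Still, it judged that the large ring and the alcohol side chain crowded the metal, that P3 or P6 had to adjust, and that the alkene's back-donation was lost, which together kept the barrier from vanishing. It called the end downhill, as a carbon-hydrogen bond and a metal-carbon sigma bond replaced a metal-hydrogen bond and a side-on hold, but only moderately, as the product was unsaturated, with at best a weak agostic contact and no ring nitrogen on the metal. It placed the saddle point early to intermediate, with Rh1-H1 stretching only a little.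

A: How were the energies obtained?

B: OrbMol v2 aims to copy ωB97M-V/def2-TZVPD, and a small network taught at this level on like steps corrected the electronic energies. Electronic energies hold no zero-point energy, while a hydrogen moves in this step. The complex holds a single positive charge, and no counterion was included, and one arrangement of the ligands was computed. Counting starts at the starting form, in gas-phase electronic energy. The path passes over a saddle point 2.2 kcal/mol above the start. The barrier belongs to a single initial conformer. The forecast of 6.0 kcal/mol for the barrier proved 3.8 kcal/mol too high.

A: And the far end of the step?

B: The end lies 3.0 kcal/mol below the start. For the end minus the start the guess came to -9.0 kcal/mol, 6.0 kcal/mol too low. The saddle point then stands at 5.2 kcal/mol for the reverse step. In one direction, forward or back, the barrier lies near the method's error.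

A: How far does H1 travel?

B: Before the step Rh1-H1 is 1.58 Å, at the saddle point 1.62 Å, after the step 1.85 Å. On Rh1-H1 at the saddle point the forecaster named 1.70 Å, which is 0.08 Å too long. At the saddle point the angle Rh1-H1-C4 comes to about 90°; it is 74° before the step and 97° after the step. C4-H1 is 1.19 Å after the step. No length is given for C4-H1 in the transition state, where the method is less certain.

A: And C4, with the atoms around the metal?

B: Before the step Rh1-C4 is 2.25 Å, at the saddle point 2.25 Å, after the step 2.32 Å. Though it is not drawn, at the end H1 and C4 are still held by Rh1, an agostic contact. C5-C4 is 1.38 Å before the step, 1.42 Å in the transition state and 1.49 Å after the step. Rh1-C5 passes from 2.17 Å at the saddle point to 2.08 Å after the step. Before the step Rh1-P6 is 2.36 Å, at the transition state 2.32 Å, after the step 2.24 Å. Rh1-P3 goes from 2.26 Å before the step to 2.29 Å in the transition state and to 2.34 Å after the step.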